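What happens to this alkyne and this sulfenic acid, atom by atom?

Let us start from the drawing: `CC(C)(OC(F)(F)F)[C:7]#[CH:1].C[S:5][OH:3]>>CC(C)(OC(F)(F)F)/[CH:7]=[CH:1]/[S@:5](C)=[O:3]`. In the alkyne, C1 is the end that carries a hydrogen, and C7 is bonded to a carbon bearing two methyl groups and an oxygen, and that oxygen holds a trifluoromethyl group. In the sulfenic acid, S5 carries a methyl group and O3, and O3 carries H3.

The step drawn here, read from left to right, is a syn addition of a sulfenic acid to an alkyne over five centres, giving the vinyl sulfoxide.

On the left stand two separate molecules, the terminal alkyne and the sulfenic acid; on the right stands one molecule, the vinyl sulfoxide. H3 passes from O3 to C7: C7-H3 is a new bond and O3-H3 is gone. The other new bond is C1-S5. C7-C1, triple in the alkyne, is drawn double in the product, and the sulfur-oxygen bond, single in the acid, is drawn double as well. In the product, C1 and C7 each hold one hydrogen, with S5 and H3 drawn on one side of the double bond. S5 now has three neighbours, C1, O3 and the methyl carbon, and it is drawn with a defined configuration.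

All energies are electronic energies in the gas phase; each reaction energy is taken between the separate, relaxed molecules of the two sides; both levels are run on one set of geometries, from B3LYP-D3(BJ)/def2-SVP.

From B3LYP-D3(BJ)/def2-SVP to B3LYP-D3(BJ)/def2-TZVP this step's reaction energy goes from -29.1 kcal/mol to -35.2 kcal/mol; the shift is -6.1 kcal/mol.

Over 289 counted steps of this class, the shift has a median of -5.9 kcal/mol, eight of ten from -6.6 kcal/mol to -4.5 kcal/mol; among those counted, this step lies inside that span.

As to a further step of the class, the estimate of the reaction energy at B3LYP-D3(BJ)/def2-TZVP is the value at B3LYP-D3(BJ)/def2-SVP less 5.9 kcal/mol, usually to within 1.4 kcal/mol, as far as that span reaches from the median; the margin is on the shift between the two levels alone, not on how accurate either level is.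

This step by the rule: -29.1 kcal/mol less 5.9 kcal/mol comes to -35.0 kcal/mol, where B3LYP-D3(BJ)/def2-TZVP gives -35.2 kcal/mol, 0.2 kcal/mol away, inside the margin.

How often such an estimate holds was counted on some computed cases of the class; for further cases it may hold less often.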